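In `C/[N:6]=[N+:8](\C)[N-:2]c1cccc(F)c1.Br[C:7]#[CH:4]>>C[N:6]1[N:8](C)[N:2](c2cccc(F)c2)[C:7](Br)=[CH:4]1` two bonds have to be made, N6-C4 and N2-C7, and the drawing breaks none. The step drawn here, read from left to right, is a 1,3-dipolar cycloaddition of an azimine to an alkyne. The azimine `C/[N:6]=[N+:8](\C)[N-:2]c1cccc(F)c1` is an open chain of three nitrogens. N6 is the terminal atom that carries a methyl group, and a double bond joins it to N8. N8, the middle atom, carries a second methyl group and the formal positive charge. N2, the other terminal atom, carries the formal negative charge and a phenyl ring with fluorine at the meta position, and a single bond joins it to N8. The alkyne `[CH:4]#[C:7]Br` has bromine on C7 and hydrogen on C4, with a triple bond between these two carbons. N6 bonds to the hydrogen-bearing C4, and N2, the aryl-bearing nitrogen, bonds to the bromine-bearing C7. The product `C[N:6]1[CH:4]=[C:7](Br)[N:2](c2cccc(F)c2)[N:8]1C` contains a five-membered ring of three nitrogens and two carbons. N6-N8 drops to a single bond, and C4-C7 is a double bond in the product. Each nitrogen of the product has three single bonds and no formal charge. As its zero a barrier has the separated molecules; the geometries are those optimised in the gas phase, and a solvent model enters by single-point energies on them; one level serves throughout, B3LYP-D3(BJ)/def2-SVP, and the energies are electronic. This step's barrier stands at 11.0 kcal/mol in the gas phase and at 12.1 kcal/mol in a conductor-like polarizable continuum model of toluene; the shift with the change of medium is +1.1 kcal/mol. Among the steps counted for the class, 406 in all, the shift of the barrier has +2.0 kcal/mol as its median and +0.8 kcal/mol to +3.3 kcal/mol as the span of eight in ten; this step, itself counted, lies within that span. As for a further step of this class, the class's rule gives that step's barrier in the conductor-like model of toluene as the one in the gas phase plus 2.0 kcal/mol, the margin being 1.3 kcal/mol, the farthest that the span runs from its median; no error of a continuum model is in that margin, only the spread of the shift; more than half of the median shift is margin here (1.3 kcal/mol of 2.0 kcal/mol): the direction carries to a further step, the size much less so. For the step at hand, 11.0 kcal/mol plus 2.0 kcal/mol gives 13.0 kcal/mol; computed in the conductor-like model of toluene, the barrier is 12.1 kcal/mol; the two lie 0.9 kcal/mol apart, inside the margin; the barrier in the gas phase, left as it is, lies 1.1 kcal/mol from the value computed in the conductor-like model of toluene.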